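Which bonds have to be made and broken in `C1CCC([C:8]([CH2:9][O:2][CH:1]=[CH2:6])=[CH2:3])C1>>C1CCC([C:8](=[CH2:9])[CH2:3][CH2:6][CH:1]=[O:2])C1`? C6-C3 forms and O2-C9 breaks: one new carbon-carbon bond, one lost carbon-oxygen bond. These are the two sigma changes of the step, and the other four changes are changes of bond order among the same six atoms.

The step drawn here, read from left to right, is a Claisen-type [3,3]-sigmatropic rearrangement of an allyl vinyl or allyl aryl ether, sulfide or amine.

What is the starting molecule? It is an ether, and O2 is its hinge. On one side O2 carries the vinyl group, made of C1 and C6, with C1 bonded to O2 and C6 as the terminal methylene. On the other side O2 carries the allyl unit, made of C9, C8 and C3. C9 is the methylene bonded to O2, C8 is the central carbon of the unit, and C3 is the terminal methylene doubly bonded to C8.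

What sits on the reacting atoms? C8 bears a cyclopentyl group, a saturated five-membered ring joined through one of its carbons. This is the one group beyond hydrogen on the reacting atoms. C1 carries one hydrogen, and C3, C6 and C9 carry two each. The two carbons that meet in the new bond, C3 and C6, therefore bear hydrogens and their chain neighbours, and nothing else.

What does the product look like? It is an aldehyde. C1-O2 rises to a double bond, and C1 keeps its hydrogen. C6-C1 drops to a single bond, so C1 now heads a chain running through C6 and C3 to C8. C8-C3 also drops to a single bond, and C9-C8 rises to a double bond. C9 is thus now a terminal methylene on C8, and the cyclopentyl group is still on C8. No bond of that ring changes.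

What shape do the reacting atoms take on the way? At the saddle point C1, O2, C9, C8, C3 and C6 form a ring of six atoms, and that ring is a boat.

Energies are electronic, at B3LYP-D3(BJ)/def2-SVP in the gas phase, counted from the minimum at the reactant end of the path; how far a bond has come means the share made of its change in Wiberg bond order between the path's two ends. This step's barrier is 31.7 kcal/mol and its reaction energy -14.1 kcal/mol. The saddle point has C6-C3 at 2.42 Å (bond order 0.29) and O2-C9 at 2.00 Å (bond order 0.38). There the two forming and breaking bonds have come 45% of their way on the mean; in its class, 2,117 steps computed alike, the median is 44% and eight of ten lie between 37% and 54%: this step lies inside that span. Of these steps the half with a reaction energy of -16.3 kcal/mol or under has its saddle points at a median of 41%, the other half at 46%: in this class the bonds have come less far at the saddle points of the more downhill steps; this step is of the less downhill half. Its class beside two others computed alike, in the order of their median reaction energies; each gives that median and the median of how far the bonds have come at the saddle points: a 1,3-dipolar cycloaddition of an azimine to an alkyne, 158 steps: -51.5 kcal/mol, 30%; this step's class, 2,117 steps: -16.3 kcal/mol, 44%; a [1,7]-sigmatropic hydrogen shift, 67 steps: -3.7 kcal/mol, 49%. Within 10 points of the median of this step's class: there lie eight of ten or more of its steps, and so much a next step of the class has to allow for; less far the more downhill that next step is.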